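Student: Which bonds have to be made and broken in `C/[C:4](N)=[C:5](N)/[N:3]=[C:8](\C)N>>C[C:4]1(N)[C:5](N)=[N:3][C:8]1(C)N`, and how high is the barrier for that?

Tutor: The steps of one class all share one pattern of changing bonds between the same elements; in this step a carbon-carbon bond forms, a carbon-nitrogen single bond becomes a double bond, a carbon-carbon double bond becomes a single bond and a carbon-nitrogen double bond becomes a single bond; the members are steps that start from one molecule, taken from a public data set and computed anew. The sorting looks at the changing bonds and at which of them share an atom, at nothing beyond in the molecule; the members hold up to 10 non-hydrogen atoms.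

Start with the drawing. The reactant is an open chain whose backbone runs C4, C5, N3, C8. C4 is double-bonded to C5, C5 is singly bonded to N3, and N3 is double-bonded to C8. C4 carries a methyl group and an amino group, C5 carries an amino group, and C8 carries a methyl group and an amino group. N3 carries no substituent and no hydrogen. The two ends of the backbone are C4 and C8. The one bond to make is C8-C4, and it joins those two ends; no bond breaks outright. C5-C4 drops to a single bond, C5-N3 rises to a double bond, and C8-N3 drops to a single bond. The product is a four-membered ring of C4, C5, N3 and C8, with C5-N3 as its one double bond. C4 and C8 are now carbons with four single bonds, each bearing its methyl and amino groups beside two ring bonds.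

The geometries come from B3LYP-D3(BJ)/def2-SVP; the barriers, electronic energies in the gas phase, count from the minimum at the reactant end of the path. -0.1 kcal/mol: by so much this step's barrier moves from B3LYP-D3(BJ)/def2-SVP, 34.4 kcal/mol, to ωB97M-V/def2-TZVP, 34.3 kcal/mol. The 289 steps of its class computed alike show -0.8 kcal/mol in the median for that change, eight of ten between -3.4 kcal/mol and +0.7 kcal/mol: this step lies inside that span. Here the allowance outweighs the class's median move, -0.8 kcal/mol; what carries over to a next step computed alike is the barrier at B3LYP-D3(BJ)/def2-SVP plus the class's median, with an allowance of 2.6 kcal/mol, as an estimate of the barrier at ωB97M-V/def2-TZVP: eight of ten or more of the counted steps lay inside. Left as it stands, this step's 34.4 kcal/mol at B3LYP-D3(BJ)/def2-SVP lies 0.1 kcal/mol from its barrier at ωB97M-V/def2-TZVP; the class's median added gives a sum of 33.6 kcal/mol, 0.7 kcal/mol away: within the allowance; on this step the median added makes the miss larger, not smaller. This step belongs to the 289 steps counted.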